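How does the radical in `c1c2c(c(Cl)c(s2)C(=O)Nc2c[c:5]c(cc2)N(C[CH:4]=[CH2:8])C(C)=O)ccc1>>c12c(sc(C(Nc3ccc4N(C[CH:4][CH2:8][c:5]4c3)C(=O)C)=O)c2Cl)cccc1` close its ring, and what does that step cost?

Let us begin with the bonds. C8-C5 has to form, joining C8, the terminal methylene carbon of the allyl group, to the ring carbon C5, which bears the unpaired electron in the reactant. C8-C4, the double bond of the allyl group, turns into a single bond. No bond breaks as drawn, and in the product the unpaired electron sits on C4. The change drawn is a closure of a six-membered ring by an aryl radical onto an allyl group.

Now look at what sits around the reacting atoms. C5 stands right beside the ring carbon that carries the nitrogen. That nitrogen bears an acetyl group and the allyl group, so one nitrogen and one methylene carbon link C4 to the ring. A second amide group sits para to the acetylated nitrogen.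

How far apart are C8 and C5 at the saddle point? How much has C8-C4 stretched there? How large is the barrier, and where does the step finish?

The optimised structures give C8-C5 at 2.32 Å at the saddle point and a C8-C5 distance of 1.51 Å at the end of the path. The other bond shows a C8-C4 separation of 1.32 Å at the reactant end of the path, a C8-C4 distance of 1.35 Å in the transition structure and a C8-C4 distance of 1.49 Å at the end of the path.

For the energies, barriers count from the minimum at the start of the path, as gas-phase free energy (Grimme's treatment of low modes, 1 atm and 298 K). Energies and geometries were taken from OrbMol v2 (a neural network potential). The step has a barrier that comes to 5.4 kcal/mol. Its balance is a reaction energy that comes to -37.3 kcal/mol between the two end minima. The path was traced from one starting conformer. The potential approximates ωB97M-V in def2-TZVPD.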